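How high is the barrier of the step `N#C[C@@H:1]1[C:3](=O)[CH:4]=[C:9]1C(F)F>>N#C/[CH:1]=[C:9](\C(F)F)[CH:4]=[C:3]=O`, and how close did a forecast made from the structures alone come?

The forecaster could see the structures on both sides of that arrow, along with the list of bonds that change, the level and the medium. It could see no energy, no length and no charge from the calculation. So let us begin where it began, with the drawing. As drawn, from left to right, this step is an electrocyclic ring opening of a cyclobutenone to a vinylketene.

Read the left side atom by atom. Four carbons, C1, C3, C4 and C9, make a ring. C1 carries the cyano group and a hydrogen, C3 carries the carbonyl oxygen, C4 carries a hydrogen, and C9 carries the difluoromethyl group. C4 and C9 are joined by the double bond of the ring. Now read the right side. The ring is gone, and an open chain runs from the cyano group through C1, C9 and C4 to C3, with C3 doubly bonded to both C4 and the oxygen. Four bonds are involved. C3-C1 breaks, C4-C9 drops to a single bond, C9-C1 rises to a double bond, and C3-C4 rises to a double bond.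

From there the forecaster reasoned toward the barrier. The forecaster reasoned that the height of the barrier would depend on how well the breaking bond would be stabilised as it stretched. It reasoned, mistakenly, that the cyano group on C1 would rotate inward as the ring opened, whereas the drawn product, with the cyano group trans to C4, shows that it rotates outward. The forecaster thought of that group as an acceptor whose empty orbital could mix with the stretching bond. On the premise of inward rotation, that mixing should stabilise the transition state and should bring the barrier down. The forecaster judged that the difluoromethyl group on C9 would change little. The forecaster inferred a single figure for the barrier from these points.

The forecaster expected C3-C1 at the transition state to be stretched past its normal length and still partly intact. It reasoned its way to a single figure for that distance as well. The forecaster assumed that the gain from opening the ring would be balanced by the loss of the carbonyl's conjugation, so the two sides should lie close in energy. The transition state should then be central.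

Now to the calculation. The saddle point of this step has a single imaginary frequency of 534i cm-1. Start with the bond that breaks. The optimised structures have C3-C1 measuring 1.60 Å at the reactant end of the path and C3-C1 measuring 2.12 Å at the transition state. The forecast of 2.12 Å for C3-C1 is exactly the calculated value and counts as a hit.

Next, the height of the climb. Energies are given in electronic energy at ωB97M-V/def2-TZVP//B3LYP-D3(BJ)/def2-SVP in the gas phase, unless something else is named, and a barrier is counted from the reactant at its lowest located minimum. On the geometries optimised at B3LYP-D3(BJ)/def2-SVP, the saddle point's and those of the minima on both sides, the barrier in electronic energy above the reactant at its lowest located minimum in the gas phase comes to 17.7 kcal/mol at B3LYP-D3(BJ)/def2-SVP, 21.2 kcal/mol at M06-2X/6-311+G(d,p), 19.6 kcal/mol at PBE0-D3(BJ)/def2-TZVP, 22.1 kcal/mol at ωB97X-D/def2-TZVP and 21.9 kcal/mol at ωB97M-V/def2-TZVP. The blind forecast of 26.0 kcal/mol for the barrier in electronic energy above the reactant at its lowest located minimum at ωB97M-V/def2-TZVP//B3LYP-D3(BJ)/def2-SVP in the gas phase lies 4.1 kcal/mol over the calculated value.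

Now the two ends of the step. The overall change comes with a reaction energy in electronic energy between the separate, relaxed molecules of the two sides at ωB97M-V/def2-TZVP//B3LYP-D3(BJ)/def2-SVP in the gas phase that comes to -9.0 kcal/mol. At this level the step is more downhill than the forecaster's guess that the two sides would lie close in energy.

What does a surrounding medium do to the climb? Going from the gas phase to a conductor-like polarizable continuum model of acetonitrile at B3LYP-D3(BJ)/def2-SVP, in electronic energy, moves the barrier, counted from the reactant at its lowest located minimum, by 0.6 kcal/mol, which counts as about the same. Going from the gas phase to the SMD (solvation model based on density) continuum model of acetonitrile at B3LYP-D3(BJ)/def2-SVP, in electronic energy, raises the barrier, counted from the reactant at its lowest located minimum, by 1.2 kcal/mol. Going from the gas phase to a conductor-like polarizable continuum model of toluene at B3LYP-D3(BJ)/def2-SVP, in electronic energy, moves the barrier, counted from the reactant at its lowest located minimum, by 0.4 kcal/mol, which counts as about the same. Going from the gas phase to the SMD (solvation model based on density) continuum model of toluene at B3LYP-D3(BJ)/def2-SVP, in electronic energy, moves the barrier, counted from the reactant at its lowest located minimum, by 0.9 kcal/mol, which counts as about the same.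

One question remains: what does the transition state look like? By bond order is meant the Wiberg bond order in the IAO basis, by charge the IAO charge, at B3LYP-D3(BJ)/def2-SVP. The saddle point has C3-C1 with a bond order of 0.40 at the transition state and C3-C4 with a bond order of 1.27. Beside these stand C9-C1 with a bond order of 1.21 and C4-C9 with a bond order of 1.51. C3-C1 has made 57% of its change in bond order. The charges come in pairs along the path. The carbonyl carbon has 0.39 e on C3 at the reactant end of the path and 0.43 e on C3 at the transition state. The carbon bearing the cyano group has -0.20 e on C1 at the reactant end of the path and -0.29 e on C1 at the transition state. Along the path the bonds change in one stage. The blind forecast that the transition state would be central holds: this is a central transition state.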